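`[CH2:7]1[CH2:1][C@H:10]([NH:8]C(C[C@H]2N(S(c3ccc(cc3)C)(=O)=O)C=CNC2=O)=O)[C:5]([CH3:6])([CH2:11][N:2]1[CH2:3]CC)[CH3:4]`

The part that moves is the six-membered ring C7-C1-C10-C5-C11-N2, which carries a propyl group on N2, a pair of methyl groups on C5 and an amide nitrogen, N8, on C10. From the carbonyl of that amide a methylene leads to a second six-membered ring, whose nitrogen bears a tolyl sulfonyl group.

`[CH2:7]1[CH2:1][C@H:10]([NH:8]C(C[C@H]2N(S(c3ccc(cc3)C)(=O)=O)C=CNC2=O)=O)[C:5]([CH3:6])([CH2:11][N:2]1[CH2:3]CC)[CH3:4]`

The motion is a piperidine ring passing out of its chair. In the chair, N8 on C10 is equatorial, C6 on C5 is equatorial, C4 on C5 is axial and C3 on N2 is equatorial. A chair with an axial group need not be the lower of the ring's two chairs. Structures and energies rest on the neural network potential OrbMol v2.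

The forecaster took the chair for a comfortable start, with the only real strain at C5, whose methyl C4 lay over the hydrogen on C1 and the lone pair on N2, a mild contact as only one partner was a hydrogen. Leaving the chair, it reasoned, meant forcing torsions around the ring through near-eclipsing, at a cost like that of a plain carbocycle of the same size. The smaller torsional demand of the nitrogen took a little off that cost, while the quaternary C5, passing through eclipsing against the crowded substituent on C10, put a little back, and the forecaster settled on a barrier near the parent value. It placed the product above the chair by somewhat under the usual gap. Some strain would be relieved as C4 moved away from its partners and the gauche crowding around C5-C10 eased. The hydrogen on N8 could also lean across the ring toward the lone pair of N2 in a boat-like shape, giving a weak internal attraction. The sulfonyl heterocycle it set aside as remote, worth only small changes.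

The calculation traced a single continuous path, with the same bonds at both ends. A chair lies at the start and a twist-boat at the end. The scale is gas-phase electronic energy, from the starting minimum. The path passes a saddle point 12.0 kcal/mol above the start. The path started from a single starting conformer. On the barrier the forecaster said 10.8 kcal/mol, which is 1.2 kcal/mol too low.

The end lies 1.7 kcal/mol above the start. The profile also carries a return barrier of 10.3 kcal/mol. The guess for end minus start, 5.0 kcal/mol, proved 3.3 kcal/mol too high.

The geometry can be followed through the ring and through one contact. In the chair the total pucker of the ring is 0.58 Å, at the transition state 0.60 Å, in the twist-boat 0.81 Å. The total of the bond angles around N2 reads 344° in the transition state, against about 335° in the chair and about 335° in the twist-boat. H8 is the hydrogen on N8, the atom the forecast had leaning toward N2. In the chair the contact H8···N2 is 4.5 Å, at the saddle point 4.4 Å, in the twist-boat 2.3 Å. The potential aims to copy ωB97M-V in def2-TZVPD. The chair, the saddle point and the twist-boat all belong to that single path. This is the first leg of a ring inversion; the way on to the other chair was not computed.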